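`[N-:5]=[N+:1]=[O:6].COC[CH:4]=[C:8](C)C>>COC[C@@H:4]1[O:6][N:1]=[N:5][C:8]1(C)C`

`[N-:5]=[N+:1]=[O:6].C[C:8](C)=[CH:4]OC(F)(F)F>>C[C:8]1(C)[N:5]=[N:1][O:6][C@H:4]1OC(F)(F)F`

Each of the two reactions drawn here, read from left to right, is a 1,3-dipolar cycloaddition of nitrous oxide to an alkene.

Both the methoxymethyl member and the trifluoromethoxy member start from the same nitrous oxide, a three-atom chain N5-N1-O6 with a formal positive charge on N1 and a formal negative charge on N5. Their alkenes also share one end: C8 bears two methyl groups and is double-bonded to C4, which bears one hydrogen. In both reactions two bonds form: O6-C4 joins the oxygen end of the nitrous oxide to the alkene, and N5-C8 joins its nitrogen end. C4-C8 drops to a single bond, and O6-N1 drops to a single bond.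

The one group that differs sits directly on C4, an atom that takes on a new bond. In the methoxymethyl member, a methylene carbon is attached to C4, and this carbon is joined to an ether oxygen bearing a methyl group. In the trifluoromethoxy member, an oxygen is attached to C4, and this oxygen is joined to a carbon bearing three fluorines. Each product is a five-membered ring of C4, O6, N1, N5 and C8, with a double bond between N1 and N5.

No lower barrier is named where the two lie within 1.0 kcal/mol; either member's barrier starts from the separated molecules; the geometries come from the gas phase for both media; electronic energy and the level B3LYP-D3(BJ)/def2-SVP apply to every barrier here.

In the gas phase one finds a barrier of 23.5 kcal/mol for the methoxymethyl member and of 25.5 kcal/mol for the trifluoromethoxy member; the gap is 2.0 kcal/mol, and the lower barrier is the methoxymethyl member's.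

In a conductor-like polarizable continuum model of toluene the barrier is 23.8 kcal/mol for the methoxymethyl member and 25.6 kcal/mol for the trifluoromethoxy member, a gap of 1.8 kcal/mol with the methoxymethyl member as the lower.

The change from the gas phase to the conductor-like model of toluene moves the methoxymethyl member's barrier by +0.3 kcal/mol and the trifluoromethoxy member's by +0.1 kcal/mol; taken as the trifluoromethoxy member's barrier less the methoxymethyl member's, the gap is +2.0 kcal/mol in the gas phase and +1.8 kcal/mol in the conductor-like model of toluene, a move of 0.2 kcal/mol.

Over 214 counted pairs, made of 201 reactions of this class, 0.2 kcal/mol is the median size of a barrier's move and 0.2 kcal/mol that of a gap's; eight of ten gaps move by 0.5 kcal/mol or less; of the 120 pairs whose gap is called in the gas phase, the order in the conductor-like model of toluene is the same in 114, the reverse in none and too close to call in 6; this pair is one of those counted.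

With a further pair of the class in view, take the gap in the gas phase as the estimate of the gap in the conductor-like model of toluene, usually to within 0.5 kcal/mol; a barrier by itself moves by 0.2 kcal/mol in the median, no further than a gap (0.2 kcal/mol); these numbers leave aside how near the continuum model comes to the truth.

This pair's own move of the gap, 0.2 kcal/mol, lies within the 0.5 kcal/mol that covers eight cases of ten; the order of the two holds, with the methoxymethyl member the lower in the gas phase as in the conductor-like model of toluene.

How often such an estimate holds was counted on some computed cases of the class; for further cases it may hold less often.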